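Let us begin with what you can read off the drawing, so look at this line: `CC(C)=[C:8]=[O:2].C[C:5](Cl)=[C:6]=O>>CC(C)=[C:8]1[O:2][C:6](=O)[C@@:5]1(C)Cl`. What sits on the reacting atoms? In the left-hand molecule, `CC(C)=[C:8]=[O:2]`, C8 is the central carbon of a ketene. It carries O2 through a double bond on one side, and on the other a double bond to an unlabelled carbon that bears two methyl groups. Those methyl groups stand one atom away from C8, and C8 itself carries no substituent. In the right-hand molecule, `C[C:5](Cl)=[C:6]=O`, the groups sit directly on a reacting atom: C5 bears one methyl group and one chlorine, and it is double-bonded to C6. C6 is the central carbon of this second ketene, and it carries an unlabelled oxygen through a double bond. Hydrogen stands on neither C5 nor C8. Which part of each molecule takes part? From the left-hand ketene it is the carbon-oxygen double bond, C8 and O2; from the right-hand ketene it is the carbon-carbon double bond, C5 and C6.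

The step drawn here, read from left to right, is a [2+2] cycloaddition of two ketenes to a 4-alkylidene beta-lactone (the diketene type).

What happens to these four atoms? Two bonds form. C5-C8 forms, and it joins the carbon with the chlorine to the central carbon of the left-hand ketene. C6-O2 forms, and it joins the central carbon of the right-hand ketene to the oxygen of the left-hand one. Which bonds break? None breaks outright in the drawing. C5-C6 drops to a single bond, and C8-O2 drops to a single bond.

Now walk round the product, `CC(C)=[C:8]1[O:2][C:6](=O)[C@@:5]1(C)Cl`: start at C8, go on to O2, then C6, then C5, and return to C8. The product has a four-membered ring with one oxygen in it. What stays outside that ring? The double bond from C8 to the carbon with the two methyl groups stays as drawn, and it now stands outside the ring. C6 keeps its unlabelled oxygen as a carbonyl group, and this carbonyl group sits beside O2 in the ring. C5 keeps its methyl group and its chlorine, and with C6 and C8 it now has four different neighbours, drawn as a stereocentre.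

A bond's progress is the share made of its change in Wiberg bond order from end to end of the path; the energies, electronic, in the gas phase, at B3LYP-D3(BJ)/def2-SVP, count from the complex of the two partners. This step's barrier is 25.1 kcal/mol and its reaction energy -32.1 kcal/mol. The saddle point in numbers: C5-C8 2.00 Å (bond order 0.40) and C6-O2 2.19 Å (bond order 0.17). On the mean the two forming bonds have come 29% of their way at the saddle point; the 251 steps of its class computed alike show a median of 33%, eight of ten between 26% and 44%: this step lies inside that span. Of these steps the half with a reaction energy of -30.8 kcal/mol or under has its saddle points at a median of 28%, the other half at 39%: in this class the bonds have come less far at the saddle points of the more downhill steps; this step is of the more downhill half. Its class beside two others computed alike, in the order of their median reaction energies; each gives that median and the median of how far the bonds have come at the saddle points: a 1,3-dipolar cycloaddition of a nitrile oxide to an alkyne, 118 steps: -76.2 kcal/mol, 18%; this step's class, 251 steps: -30.8 kcal/mol, 33%; a [1,5]-sigmatropic shift of a silyl group around a cyclopentadiene ring, 152 steps: +1.4 kcal/mol, 51%. Of every 100 steps of this step's class 97 have the bond in C5-C8's place further along at the saddle point, 0 the one in C6-O2's place, and in 3 the two are level or no call can be made; in this step C5-C8 is the further along.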